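Both reactants are built on a five-membered carbon ring with two double bonds. In `C[C@:7]1([CH:4]=O)[CH:3]=[CH:5][CH:9]=[C:1]1c1ccccn1` the ring carbon C7 carries a methyl group and a formyl group, whose carbon is C4, and C7 is bonded in the ring to C3 and C1. C1 carries the 2-pyridyl group. In `C[C@@:7]1([CH:4]=O)[CH:3]=[CH:5][CH:9]=[C:1]1Cl` the same position carries a chloro group, and the rest of the molecule is the same. The step is drawn as `C[C@:7]1([CH:4]=O)[CH:3]=[CH:5][CH:9]=[C:1]1c1ccccn1>>C[C:7]1=[C:1](c2ccccn2)[CH:9]=[CH:5][C@@H:3]1[CH:4]=O`. C4-C3 forms and C4-C7 breaks, and the formyl group passes from C7 to C3. C7-C1 and C5-C9 rise to double bonds, while C3-C5 and C9-C1 drop to single bonds. The varied group therefore stands next to C7, an atom that loses a bond, and not on C3.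

The forecaster pictured the five ring carbons as a fragment with some positive character at the transition state. A 2-pyridyl group should spread that charge over its pi system better than a chlorine atom, whose inductive pull would work against the ring. The forecaster argued that moving the formyl group away from the 2-pyridyl neighbour would relieve the reactant and lower the barrier counted from it. A chlorine atom would give less such relief. Both effects should stay limited because C1 would lie away from the ends of the ring's pi array. The forecaster concluded that the 2-pyridyl member would have the lower barrier, and it judged the gap from these two effects.

The setting, unless another is named: electronic energy, ωB97M-V/def2-TZVP//B3LYP-D3(BJ)/def2-SVP, the gas phase, with a barrier measured from the reactant at its lowest located minimum. The blind forecast that the 2-pyridyl member would have the lower barrier does not hold: the barrier in electronic energy above the reactant at its lowest located minimum at ωB97M-V/def2-TZVP//B3LYP-D3(BJ)/def2-SVP in the gas phase for the 2-pyridyl member, 16.4 kcal/mol, is higher than that for the chloro member, 14.9 kcal/mol. On the size of the gap, the blind forecast of 1.5 kcal/mol for the gap by which the 2-pyridyl member would lie below the other, both barriers taken in electronic energy above the reactant at its lowest located minimum at ωB97M-V/def2-TZVP//B3LYP-D3(BJ)/def2-SVP in the gas phase, came out 3.0 kcal/mol too large. In the calculation, the barrier in electronic energy above the reactant at its lowest located minimum at ωB97M-V/def2-TZVP//B3LYP-D3(BJ)/def2-SVP in the gas phase of the 2-pyridyl member lies 1.5 kcal/mol above that of the chloro member.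

Bond orders are Wiberg bond orders in the IAO basis, at B3LYP-D3(BJ)/def2-SVP. The bonds to ask about at the transition state are C4-C7, on the atom next to the varied group, and then C4-C3. C4-C3 at the transition state of the 2-pyridyl member, 1.85 Å, and C4-C7, 1.88 Å, are about the same, and C4-C3 at the transition state of the chloro member, 1.86 Å, and C4-C7, 1.85 Å, are about the same. C4-C7 and C4-C3 are about equally far along at the transition state of the chloro member. Set side by side, the two members are about the same in the C4-C3 distance, the C4-C7 distance, the mean share of their change in bond order that the two forming and breaking bonds have made and the synchronicity, all at the transition state. The transition state is central in both members.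

The step ends at `CC1=C(c2ccccn2)C=C[C@@H]1C=O` for the 2-pyridyl member and at `CC1=C(Cl)C=C[C@H]1C=O` for the chloro member. Between these end points, the reaction energy in electronic energy between the reactant and the product, each at its lowest located minimum at ωB97M-V/def2-TZVP//B3LYP-D3(BJ)/def2-SVP in the gas phase for the 2-pyridyl member, 1.6 kcal/mol, is higher than that for the chloro member, -1.6 kcal/mol. Last, the barrier in electronic energy above the reactant at its lowest located minimum at B3LYP-D3(BJ)/def2-SVP in the gas phase for the chloro member, 14.0 kcal/mol, is lower than that for the 2-pyridyl member, 15.9 kcal/mol.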